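`CC(C)[C:7](=[O:6])[Si:4](C)(C)C`

Question: which bonds change in this step, and how far and which way does its computed barrier shift? On the carbonyl carbon C7 of the reactant `CC(C)[C:7](=[O:6])[Si:4](C)(C)C` sit an isopropyl group, a trimethylsilyl group bound through Si4, and O6 by a double bond. The product `CC(C)[C:7][O:6][Si:4](C)(C)C` carries the trimethylsilyl group on O6. As drawn, from left to right, this step is a 1,2-shift of silicon from carbon to oxygen in an acylsilane. The Si4-C7 bond breaks, and Si4 passes from C7 to O6, where the new Si4-O6 bond forms. C7-O6 drops to a single bond in the same step. C7 starts with three neighbours, the isopropyl carbon, Si4 and O6, and ends with two, the isopropyl carbon and O6. Drawn so, C7 in the product is a carbene carbon. The geometries are those optimised in the gas phase, and a solvent model enters by single-point energies on them; barriers are told in electronic energy, at B3LYP-D3(BJ)/def2-SVP; the zero of every barrier is the reactant at its lowest located minimum. This step's barrier stands at 37.6 kcal/mol in the gas phase and at 38.5 kcal/mol in a conductor-like polarizable continuum model of toluene; the shift with the change of medium is +0.9 kcal/mol. Across the 105 steps counted in this class, the median shift of the barrier is +0.5 kcal/mol; eight of ten lie between +0.1 kcal/mol and +0.9 kcal/mol; this step is one of the counted; it lies at the upper edge of that span. When a further step of the class is taken up, add 0.5 kcal/mol to its barrier in the gas phase to estimate the one in the conductor-like model of toluene; the margin on that is 0.4 kcal/mol, the span's greatest distance from the median; the margin takes up the spread of the shift: how near a continuum model comes to a real solvent is another matter; more than half of the median shift is margin here (0.4 kcal/mol of 0.5 kcal/mol): the direction carries to a further step, the size much less so. With this step's own numbers the rule reads 37.6 kcal/mol plus 0.5 kcal/mol, or 38.1 kcal/mol; the calculation in the conductor-like model of toluene gives 38.5 kcal/mol, a distance of 0.4 kcal/mol, inside the margin; had nothing been added, 0.9 kcal/mol would lie between the two. This step's gas-phase barrier is better taken from ωB97M-V/def2-TZVP, which on the same geometries gives 30.2 kcal/mol.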